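The forecaster had before it two drawn molecules, the list of bonds that change, and the level and medium of the calculation to come. It had no geometry, no energy and no orbital of either molecule. The drawn reaction is `CC(=O)[C:9]#[N+:8][O-:7].O=[N+]([O-])/[CH:5]=[CH:6]/C1CC1>>CC(=O)[C:9]1=[N:8][O:7][C@@H:6](C2CC2)[C@@H:5]1[N+](=O)[O-]`, and partner A is `CC(=O)[C:9]#[N+:8][O-:7]`, which bears O7, N8 and C9, and partner B is `O=[N+]([O-])/[CH:5]=[CH:6]/C1CC1`, which bears C5 and C6.

What must happen can be read off the drawing. C9-C5 forms and O7-C6 forms, and the atoms O7, N8, C9, C5 and C6 end up as the product's ring. An acetyl group stands on C9, a nitro group on C5 and a cyclopropyl group on C6.

How long would the two new bonds be at the saddle point? The forecaster reasoned that the acetyl group leaves the carbon end of the dipole poor in electrons. It reasoned, mistakenly, that the alkene's lowest empty orbital should be largest on the carbon that bears the nitro group, whereas in a nitroalkene that orbital is larger on the far carbon, here C6. It also wrongly thought that the dipole's highest occupied orbital, which in a nitrile oxide is largest on the oxygen, would weigh most on its carbon end, so that on these premises C9 and C5 should be the best match. The carbon-carbon contact was therefore expected to be the tighter of the two. The forecaster argued, by the same mistake, that the oxygen end should be the weaker nucleophile toward its carbon, though the oxygen is in fact the dipole's more nucleophilic end.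

How high would the barrier be? The forecaster reasoned that a linear dipole would pay for its bending only late, and that the nitro group should pull the alkene's empty orbital down. It judged that two partners with withdrawing groups would be a poorer match than a push-pull pair, so that the barrier should lie somewhat above the lowest of its kind.

Where would the saddle point sit? The forecaster expected long forming bonds and a strongly exothermic ring closure, so that the saddle point should look like the reactants.

Now the geometry. In the optimised saddle point the reacting atoms form a ring of five atoms, with C9-C5 measuring 2.19 Å at the transition state. For this carbon-carbon distance, the forecast of 2.15 Å for C9-C5 came out 0.04 Å too short, which counts as a hit. The other contact appears as O7-C6 measuring 2.25 Å. The forecast of 2.45 Å for O7-C6 came out 0.20 Å too long.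

The next question is the height of the climb. As a convention, energies are given in electronic energy at ωB97M-V/def2-TZVP//B3LYP-D3(BJ)/def2-SVP in the gas phase, unless something else is named, and a barrier is counted from the separated molecules. The calculation arrives at a barrier in electronic energy above the separated molecules at ωB97M-V/def2-TZVP//B3LYP-D3(BJ)/def2-SVP in the gas phase that comes to 11.9 kcal/mol. On that figure, the blind forecast of 11.0 kcal/mol for the barrier in electronic energy above the separated molecules at ωB97M-V/def2-TZVP//B3LYP-D3(BJ)/def2-SVP in the gas phase came out 0.9 kcal/mol too low, which counts as a hit.

What remains is the position of the saddle point along the way. Here charges are IAO charges and bond orders are Wiberg bond orders in the IAO basis, at B3LYP-D3(BJ)/def2-SVP. By these bond orders, C9-C5 has made 32% of its change in bond order at the transition state, and O7-C6 has made 27% of its change in bond order. The two forming bonds have made 29% of their change in bond order on average. As to the place of the saddle point, the blind forecast that the transition state would be early holds: the transition state is early.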